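`COC(=O)C[C:3]1=[C:9](Cl)[CH2:7][O:8][C:1](=O)[CH2:6]1`

The reactant is a six-membered ring made of C3, C9, C7, O8, C1 and C6. C3 and C9 carry the ring double bond. A chlorine sits on C9. On C3 sits a side chain in which a methylene group leads to a methyl ester. C7 is a methylene group lying between C9 and the ring oxygen O8. C6 is a methylene group lying between C3 and the carbonyl carbon C1, which is bonded to O8 and also bears a second oxygen outside the ring. The step as drawn is `COC(=O)C[C:3]1=[C:9](Cl)[CH2:7][O:8][C:1](=O)[CH2:6]1>>COC(=O)C[C:3]([C:9](Cl)=[CH2:7])=[CH2:6].O=[C:1]=[O:8]`.

The step drawn here, read from left to right, is a retro-hetero-Diels-Alder loss of carbon dioxide from a 3,6-dihydro-2-pyranone to a diene.

The drawing fixes the bookkeeping. C6-C1 and C7-O8 break, so two ring bonds are lost. C3-C9 drops to a single bond, while C6-C3 and C9-C7 rise to double bonds. The four carbons C6, C3, C9 and C7 thus make up a chain with a methylene end on each side, and the chlorine and the side chain stand on its two inner carbons. C1 leaves with O8 and the second oxygen, and O8-C1 rises to a double bond in the linear carbon dioxide.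

The forecaster reasoned that six electrons would move around a six-membered cycle. From the structures one would expect a single pericyclic transition state with no intermediate, on a path of one stage. The forecaster thought that two strong sigma bonds would have to be partly broken before the new pi bonds and the carbon dioxide gave back much energy. It assumed that the chlorine and the ester side chain would take little part in the event. The barrier should then be the one that this cost alone would demand.

The two breaking bonds were not expected to move alike. The forecaster argued that C7-O8, a polar single bond, would be weaker and easier to stretch than C6-C1. Stretching it would build an allylic arrangement across C7, C9 and C3, with carboxylate-like character on the oxygens. The forecaster mistakenly thought that stretching C6-C1 at the outset would place charge on the carbon next to the carbonyl without such support, though that carbon, C6, is allylic too. On the forecaster's reasoning, C7-O8 should change before C6-C1 and be the more advanced bond at the transition state. The forecaster judged the reaction roughly thermoneutral in electronic energy once carbon dioxide had formed, and it concluded that the transition state would lie near the middle of the path.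

For the energies that come next, barriers are counted from the minimum at the reactant end of the path; unless something else is named they are given in electronic energy, in the gas phase, at B3LYP-D3(BJ)/def2-SVP. Charges are IAO charges and bond orders are Wiberg bond orders in the IAO basis. The blind forecast that the path would run in one stage holds: the path has a single stage.

On the way up, the atoms to watch are those of the two ring bonds that break. 26% into the stretch of the path in which the bonds change, the electronic energy at B3LYP-D3(BJ)/def2-SVP in the gas phase stands at 29.2 kcal/mol above the minimum at the reactant end of the path; C6-C1 is 1.57 Å long (bond order 0.88), C7-O8 is 1.89 Å long (0.68).

Where on the path does the summit stand? The transition state lies at 53% of the stretch of the path in which the bonds change. As for its place judged by the bonds, the blind forecast that the transition state would be central holds: judged by how far the bond changes have come, the transition state is central.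

How high is that summit? The saddle point carries a barrier of 40.1 kcal/mol in electronic energy above the minimum at the reactant end of the path at B3LYP-D3(BJ)/def2-SVP in the gas phase, and beside it stands a barrier of 45.8 kcal/mol in electronic energy above the minimum at the reactant end of the path at ωB97M-V/def2-TZVP//B3LYP-D3(BJ)/def2-SVP in the gas phase. On the height, the blind forecast of 40.0 kcal/mol for the barrier in electronic energy above the minimum at the reactant end of the path at B3LYP-D3(BJ)/def2-SVP in the gas phase was 0.1 kcal/mol too low, which counts as a hit.

Do the two ring bonds change together or one after the other? C7-O8 reaches half of its change at 42% of the stretch of the path in which the bonds change. C6-C1 reaches half of its change at 61% of that stretch. At the transition state, C7-O8 is further along than C6-C1. The blind forecast that C7-O8 would change before C6-C1 along the path holds: along the path C7-O8 changes before C6-C1.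

What remains of the two ring bonds on the far side of the saddle point? 95% into the stretch of the path in which the bonds change, the electronic energy at B3LYP-D3(BJ)/def2-SVP in the gas phase stands at 19.7 kcal/mol above the minimum at the reactant end of the path; C6-C1 is 2.29 Å long (bond order 0.10), C7-O8 is 2.45 Å long (0.03).

At 95% of that stretch the path is not yet at its end: the energy there lies 21.5 kcal/mol above the minimum at the product end of the path. The step has a reaction energy in electronic energy between the minima at the two ends of the path at B3LYP-D3(BJ)/def2-SVP in the gas phase that comes to -1.8 kcal/mol.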